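Take the structures as drawn: `Cc1ccc(C(C)(C)[CH:2]=[O+:7][BH3-:5])cc1>>Cc1ccc(C(C)(C)[CH2:2][O:7][BH2:5])cc1`. What sits on the reacting atoms? C2 is the carbon of an aldehyde group: it carries one hydrogen, a double bond to O7 and a quaternary carbon. That quaternary carbon bears two methyl groups and a benzene ring, and the ring has a further methyl group at its para position. O7 has its double bond to C2 and a single bond to B5, and it is drawn with a formal plus charge. B5 carries three hydrogens, H5 among them, and is drawn with a formal minus charge. So you are looking at a borane bound through boron to the aldehyde oxygen.

Now read across the arrow. Where does H5 end up? On C2. Count the neighbours and you see it at once. On the left, C2 has three neighbours: its own hydrogen, O7 and the quaternary carbon. On the right it has four, with H5 among them. B5 has four neighbours on the left, three hydrogens and O7, and three on the right, two hydrogens and O7. Note that B5 and C2 are both bonded to O7 on each side of the arrow, so the hydrogen passes between two neighbours of one oxygen. What of B5-O7? It is drawn single on both sides. Both formal charges are gone in the product, and the aldehyde carbon has become a methylene group on an oxygen that bears boron. Nothing changes at the two methyl groups, the quaternary carbon or the ring.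

How high is the barrier to this hydrogen transfer? No structure was relaxed in a solvent: each number there rests on single points at the gas-phase geometries and is set against the gas phase; energies are electronic, at B3LYP-D3(BJ)/def2-SVP, the barrier counted from the minimum at the reactant end of the path; 0.5 kcal/mol or less counts as about the same. For the passage of H5 from B5 to C2 the calculation finds a barrier of 15.2 kcal/mol in the gas phase. The conductor-like model raises the barrier by 3.2 kcal/mol in acetonitrile and raises it by 1.8 kcal/mol in toluene. SMD raises the barrier by 3.7 kcal/mol in acetonitrile and raises it by 1.8 kcal/mol in toluene. For each solvent the two continuum models, the conductor-like one and SMD, give barriers within 0.5 kcal/mol of each other. Charges are IAO charges. The named atoms are the aldehyde carbon C2, its oxygen O7, the boron B5 and the hydrogen H5 on boron, and at them H5-C2 forms, B5-H5 breaks and C2-O7 drops to a single bond. The named atoms bear 0.15 e more charge, whatever its sign, at the transition state than at the reactant end of the path. Of every 100 steps computed alike whose named atoms bear over 0.10 e more charge, signs aside, at the transition state, acetonitrile in the conductor-like model lowers the barrier in 62, leaves it about the same in 21 and raises it in 17: this step is one of the 17 with the higher barrier; in SMD acetonitrile raises this step's barrier.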